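Groups first, in `C/[N+:9]([O-:7])=[CH:4]/C1CC1.FC(F)(F)C[C:8]#[CH:5]>>C[N:9]1[O:7][CH:5]=[C:8](CC(F)(F)F)[C@H:4]1C1CC1`. C4 carries a cyclopropyl group and one hydrogen and is double-bonded to N9. N9 carries a methyl group and O7, with a formal positive charge on nitrogen and a formal negative charge on oxygen. In the other partner, C8 carries a methylene group leading to a trifluoromethyl group, and C5 is the terminal alkyne carbon with its hydrogen. Two bonds form, C4-C8 and O7-C5. C4-N9 drops to a single bond, and C5-C8 drops from a triple to a double bond. The product `CN1OC=C(CC(F)(F)F)[C@H]1C1CC1` has a five-membered ring. The step drawn here, read from left to right, is a 1,3-dipolar cycloaddition of a nitrone to an alkyne.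

How high should the climb be from the structures alone? The forecaster reasoned that the trifluoromethyl group would pull electron density out of the triple bond, weakened by the intervening methylene. It thought the cyclopropyl group mildly donating. The forecaster concluded that neither partner was strongly activated. For the overall energy change, the forecaster expected a strongly exothermic step. Two pi bonds would give way to new single bonds, and the dipole would lose its charge separation. An alkyne should also release more energy than an alkene partner would.

Now the numbers: energies are given in electronic energy at ωB97M-V/def2-TZVP//B3LYP-D3(BJ)/def2-SVP in the gas phase and a barrier is counted from the separated molecules, unless something else is named. The calculation puts the climb at a barrier that comes to 12.2 kcal/mol above the separated molecules, in electronic energy at ωB97M-V/def2-TZVP//B3LYP-D3(BJ)/def2-SVP in the gas phase. The blind forecast of 18.0 kcal/mol for the barrier in electronic energy above the separated molecules at ωB97M-V/def2-TZVP//B3LYP-D3(BJ)/def2-SVP in the gas phase turned out 5.8 kcal/mol too high.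

Next, the kinds of energy. With the vibrational ground state included, the saddle point shows a barrier that comes to 13.6 kcal/mol above the separated molecules, in electronic energy with zero-point energy at ωB97M-V/def2-TZVP//B3LYP-D3(BJ)/def2-SVP in the gas phase. Enthalpy comes next, with a barrier that comes to 13.0 kcal/mol above the separated molecules, in enthalpy at ωB97M-V/def2-TZVP//B3LYP-D3(BJ)/def2-SVP in the gas phase. Free energy then brings a barrier that comes to 27.2 kcal/mol above the separated molecules, in free energy (harmonic, 1 atm) at ωB97M-V/def2-TZVP//B3LYP-D3(BJ)/def2-SVP in the gas phase. Changing the standard state gives a barrier that comes to 25.3 kcal/mol above the separated molecules, in free energy (harmonic, 1 M) at ωB97M-V/def2-TZVP//B3LYP-D3(BJ)/def2-SVP in the gas phase.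

The treatment of low modes after Grimme places each vibration's entropy between that of a harmonic oscillator and that of a free rotor, the softer the vibration the closer to the rotor, while zero-point energy and enthalpy stay harmonic. That treatment yields a barrier that comes to 27.7 kcal/mol above the separated molecules, in free energy (low modes after Grimme, 1 atm) at ωB97M-V/def2-TZVP//B3LYP-D3(BJ)/def2-SVP in the gas phase. Its counterpart at the other standard state is a barrier that comes to 25.8 kcal/mol above the separated molecules, in free energy (low modes after Grimme, 1 M) at ωB97M-V/def2-TZVP//B3LYP-D3(BJ)/def2-SVP in the gas phase.

On to the levels of theory: keeping the structures of the saddle point and of the minima on both sides as B3LYP-D3(BJ)/def2-SVP gave them, the barrier in electronic energy above the separated molecules in the gas phase is 6.4 kcal/mol at B3LYP-D3(BJ)/def2-SVP, 11.5 kcal/mol at M06-2X/6-311+G(d,p), 13.9 kcal/mol at M06-2X/def2-TZVP and 12.2 kcal/mol at ωB97M-V/def2-TZVP. As shifts, with B3LYP-D3(BJ)/def2-SVP as the reference, M06-2X/6-311+G(d,p)//B3LYP-D3(BJ)/def2-SVP gives a barrier, counted from the separated molecules, that is 5.1 kcal/mol higher, in electronic energy in the gas phase, and with B3LYP-D3(BJ)/def2-SVP as the reference, M06-2X/def2-TZVP//B3LYP-D3(BJ)/def2-SVP gives a barrier, counted from the separated molecules, that is 7.5 kcal/mol higher, in electronic energy in the gas phase.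

Continuum solvent comes last. Going from the gas phase to a conductor-like polarizable continuum model of acetonitrile at B3LYP-D3(BJ)/def2-SVP, in electronic energy, raises the barrier, counted from the separated molecules, by 5.5 kcal/mol, and going from the gas phase to the SMD (solvation model based on density) continuum model of acetonitrile at B3LYP-D3(BJ)/def2-SVP, in electronic energy, raises the barrier, counted from the separated molecules, by 5.0 kcal/mol. Then the other solvent. Going from the gas phase to a conductor-like polarizable continuum model of toluene at B3LYP-D3(BJ)/def2-SVP, in electronic energy, raises the barrier, counted from the separated molecules, by 3.0 kcal/mol, and going from the gas phase to the SMD (solvation model based on density) continuum model of toluene at B3LYP-D3(BJ)/def2-SVP, in electronic energy, raises the barrier, counted from the separated molecules, by 3.0 kcal/mol.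

Now where the step leads. The step shows a -42.7 kcal/mol reaction energy between the minima at the two ends of the path, in electronic energy at ωB97M-V/def2-TZVP//B3LYP-D3(BJ)/def2-SVP in the gas phase. It also has a -40.6 kcal/mol reaction energy between the minima at the two ends of the path, in electronic energy at B3LYP-D3(BJ)/def2-SVP in the gas phase. The calculation adds a -51.4 kcal/mol reaction energy between the separate, relaxed molecules of the two sides, in electronic energy at ωB97M-V/def2-TZVP//B3LYP-D3(BJ)/def2-SVP in the gas phase. The blind forecast of -40.0 kcal/mol for the reaction energy in electronic energy between the separate, relaxed molecules of the two sides at ωB97M-V/def2-TZVP//B3LYP-D3(BJ)/def2-SVP in the gas phase turned out 11.4 kcal/mol too high.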